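`[Au+:5]<-1(<-[C:4]2N(c3c(C)cc(cc3C)C)C=CN2c2c(cc(cc2C)C)C)<-[C:6](#[C:3]1C)c1cccc(c1[OH:1])SC[C@@H](Cn1c(C)c(c2c1cccc2)C)[OH:7]`

Both sides of this step keep the sulfur chain on the benzene ring, with hydroxyl O7 and the dimethylindole at its far end. Here's the step: `[Au+:5]<-1(<-[C:4]2N(c3c(C)cc(cc3C)C)C=CN2c2c(cc(cc2C)C)C)<-[C:6](#[C:3]1C)c1cccc(c1[OH:1])SC[C@@H](Cn1c(C)c(c2c1cccc2)C)[OH:7]>>[Au:5]([c:6]1[c:3]([oH+:1]c2c1cccc2SC[C@H]([OH:7])Cn1c(c(c2c1cccc2)C)C)C)<-[C:4]1N(C=CN1c1c(C)cc(cc1C)C)c1c(C)cc(C)cc1C`. At the start Au5 bears a dimesityl imidazolylidene carbene. The same Au5 carries the alkyne C6-C3 side-on; C6 bears the benzene ring, C3 bears a methyl group, and the phenol O1-H1 sits on the ring carbon next to the one bearing C6. What happens here is the closure of a five-membered ring by a neighbouring heteroatom on a gold-bound alkyne. By the drawing, C3-O1 forms, and Au5-C3 breaks. Both geometries and energies stem from a neural network potential named OrbMol v2. The complex is a cation with one charge, treated without a counterion.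

The forecaster saw the drawing, the kind of step, the method and a note on the starting form, and no number. The forecaster pictured the gold cation holding the alkyne slipped toward C6, the aryl-bearing carbon and the better site for a metal-carbon sigma bond, which left C3 as the electrophilic end. It took the strongly donating carbene across from the alkyne as a good anchor for the growing vinyl bond, though one that took a little electrophilicity away from the alkyne. It rated O1 a weak nucleophile, held back by the ring and helped only a little by the neighbouring sulfur, and it saw O1 reaching C3 across a strained arc while the rigid framework bent at C6 and C3, which pointed to a moderate barrier. With no base to take the proton, the forecaster reasoned that the product had to keep a protonated ring oxygen, a poor cation in the gas phase that gave up much of the furan's aromatic gain. It judged that the electron-rich vinyl gold and a new carbon-oxygen sigma bond in place of a weak pi hold paid back part of that cost, and that a contact from the acidic O1-H1 to the sulfur or the pendant hydroxyl might add a little, which left the step mildly uphill. From an uphill step the forecaster expected a late saddle point, with C3-O1 already fairly short and Au5-C3 well stretched as gold slid onto C6.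

Now the calculation. OrbMol v2 imitates ωB97M-V/def2-TZVPD, and a small network taught at that level on like steps corrected the electronic energies. Zero-point energy is left out of the electronic energies. Counting starts at the starting form, with gas-phase electronic energy. This step carries a barrier that comes to 12.7 kcal/mol. The path was followed from a single initial conformer. The guess for the barrier, 16.0 kcal/mol, turned out 3.3 kcal/mol too high. The step ends 7.2 kcal/mol above its start. For the end minus the start the forecast was 7.0 kcal/mol, 0.2 kcal/mol too low.

On to the geometry. C3-O1 is 1.90 Å at the top and 1.49 Å at the finish. On C3-O1 at the saddle point the forecaster said 1.85 Å, which is 0.05 Å too short. At the top Au5-C3 is 2.93 Å; it is 2.24 Å at the outset and 3.06 Å at the finish. For Au5-C3 in the transition structure the guess was 2.75 Å, 0.18 Å too short. Au5-C6 passes from 2.21 Å at the outset to 2.06 Å at the top and to 2.04 Å at the finish. C6-C3 moves from 1.23 Å at the outset to 1.28 Å at the top and to 1.33 Å at the finish. At the top the angle Au5-C6-C3 comes to 120°; it is 75° at the outset and 129° at the finish. The angle C4-Au5-C6 is 175° both at the top and at the finish. Au5-C4 is 2.03 Å at the outset, 2.03 Å at the top and 2.04 Å at the finish. One last number for my notes: the contact H1···O7 stands at 1.6 Å at the top, against 1.8 Å at the outset and 1.4 Å at the finish.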